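The reaction as drawn, `COc1ccc(/[CH:8]=[CH:4]/[CH2:9][S@@:3](C)=[O:6])cc1>>COc1ccc([C@@H:8]([CH:4]=[CH2:9])[O:6][S:3]C)cc1`, places a para-methoxyphenyl ring on C8 and a sulfinyl group on C9, with a methyl group on the sulfur S3. The step drawn here, read from left to right, is a [2,3]-sigmatropic rearrangement of an allylic sulfoxide or selenoxide (the Mislow-Evans type). The reactant is a sulfoxide whose allyl chain runs from the aryl-bearing C8, drawn trans across its double bond to C4, on to the methylene carbon C9; S3 is its stereocentre. The product is a sulfenate ester in which C8, now a stereocentre, bears the aryl ring, a hydrogen, a vinyl group and O6. C8-O6 forms between the aryl-bearing alkene carbon and the sulfoxide oxygen, and C9-S3 breaks. C4-C9 rises to a double bond, C8-C4 drops to a single bond, and S3-O6 drops to a single bond. S3 ends with two neighbours, the methyl carbon and O6. At the saddle point the reacting atoms C8, C4, C9, S3 and O6 form a ring of five atoms. A solvent model enters by single points alone, on the geometries optimised in the gas phase; a barrier is counted from the reactant at its lowest located minimum; barriers are told in electronic energy, at B3LYP-D3(BJ)/def2-SVP. This step has a barrier of 12.4 kcal/mol in the gas phase and one of 13.9 kcal/mol in a conductor-like polarizable continuum model of toluene; the shift with the change of medium is +1.5 kcal/mol. Among the steps counted for the class, 157 in all, the barrier shifts by a median of +1.5 kcal/mol, in eight of ten steps by +1.0 kcal/mol to +1.8 kcal/mol; this step is one of the counted; it lies within that span. Where a further step of this class comes in, the barrier in the conductor-like model of toluene is estimated as the one in the gas phase plus 1.5 kcal/mol, plus or minus 0.5 kcal/mol (so far does the span reach from its median); that margin is on the change of medium alone. For the step at hand, 12.4 kcal/mol plus 1.5 kcal/mol gives 13.9 kcal/mol, the very value computed in the conductor-like model of toluene, to the tenth; had nothing been added, 1.5 kcal/mol would lie between the two. With the geometries unchanged, a better level, ωB97M-V/def2-TZVP, gives this step a gas-phase barrier of 25.9 kcal/mol.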